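In `C[S:8][O:1][CH2:2][C:5]#[C:9]c1ccccc1>>C[S@:8](=[O:1])[C:9](c1ccccc1)=[C:5]=[CH2:2]`, the bonds that have to be made and broken are C9-S8, which forms, and C2-O1, which breaks. As drawn, from left to right, this step is a [2,3]-sigmatropic rearrangement of a propargylic sulfenate to an allenyl sulfoxide. The reactant is an open chain of the five reacting atoms S8, O1, C2, C5 and C9. S8 bears a methyl group and is singly bonded to O1. O1 links it to C2, a methylene carbon with two hydrogens, and C2 is attached to C5, the inner carbon of the alkyne. C9, the outer alkyne carbon, carries the phenyl group. The new C9-S8 bond joins the two ends of this chain, and at the saddle point the reacting atoms form a ring of five atoms. C9-C5 drops from a triple to a double bond and C5-C2 rises to a double bond, which makes C5 the inner carbon of an allene and C2 its methylene end. O1-S8 rises to a double bond. In the product, S8 is a stereocentre as drawn and bears the methyl group, O1 and C9, while C9 bears S8 and the phenyl group. On geometries from B3LYP-D3(BJ)/def2-SVP throughout: electronic energies in the gas phase, with barriers from the reactant at its lowest located minimum. The barrier of this step: 21.7 kcal/mol at B3LYP-D3(BJ)/def2-SVP; 16.4 kcal/mol at B3LYP-D3(BJ)/def2-TZVP; the move, -5.3 kcal/mol. Computed alike, 138 steps of its class show a median move of -5.2 kcal/mol; the middle eight tenths reach from -6.1 kcal/mol to -4.3 kcal/mol: this step lies inside that span. For a next step of this class computed alike, add the class's median to its barrier at B3LYP-D3(BJ)/def2-SVP and allow 0.9 kcal/mol either way for the barrier at B3LYP-D3(BJ)/def2-TZVP: it held in eight of ten or more of these steps. Before anything is added, this step's two barriers stand 5.3 kcal/mol apart; adding the median gives 16.5 kcal/mol and leaves 0.1 kcal/mol: within the allowance. This step is not among the 138 steps counted.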